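In `C/[N+:1]([CH2-:3])=[CH:9]/C#N.C[C:8]#[C:2]C=O>>C[N:1]1[CH2:3][C:8](C)=[C:2](C=O)[C@@H:9]1C#N`, two bonds have to form, C9-C2 and C3-C8. The step drawn here, read from left to right, is a 1,3-dipolar cycloaddition of an azomethine ylide to an alkyne. The ylide `[CH2-:3]/[N+:1](C)=[CH:9]\C#N` is built on a chain of three atoms, C3, N1 and C9. N1 bears the formal positive charge and a methyl group. C3 is a methylene end with the formal negative charge, and C9 carries one hydrogen and a cyano group and stands in a double bond to N1. The alkyne `C[C:8]#[C:2]C=O` has a methyl group on C8 and an aldehyde group on C2. The new bonds pair the ends of the ylide with the alkyne carbons in one particular way: C3, the methylene end, joins C8, which bears the methyl group, and C9, with its cyano group, joins C2, which bears the aldehyde group. The product `C[C:8]1=[C:2](C=O)[C@H:9](C#N)[N:1](C)[CH2:3]1` is a five-membered ring with one nitrogen and carries no formal charges. C2-C8, a triple bond in the alkyne, is a double bond in the product, and the link from N1 to C9 is a single bond there. No bond between two atoms is lost. C9 is a stereocentre as drawn, with its hydrogen, its cyano group, N1 and C2 as its four neighbours. The energies are electronic, in the gas phase; the geometries come from B3LYP-D3(BJ)/def2-SVP and stay the same at both levels; reaction energies are differences between the separate, relaxed molecules of the two sides. From B3LYP-D3(BJ)/def2-SVP to B3LYP-D3(BJ)/def2-TZVP this step's reaction energy goes from -75.9 kcal/mol to -68.9 kcal/mol, a shift of +7.0 kcal/mol. In this class, with 482 steps counted, the median shift is +7.2 kcal/mol, with eight of ten between +5.8 kcal/mol and +8.2 kcal/mol; this step, one of those counted, lies inside that span. For a further step of this class, the reaction energy at B3LYP-D3(BJ)/def2-TZVP is estimated as the one at B3LYP-D3(BJ)/def2-SVP plus 7.2 kcal/mol; the margin is 1.4 kcal/mol, as far as that span reaches from the median; the margin is on the shift between the two levels alone, not on how accurate either level is. This step by the rule: -75.9 kcal/mol plus 7.2 kcal/mol comes to -68.7 kcal/mol; the value computed at B3LYP-D3(BJ)/def2-TZVP is -68.9 kcal/mol, a gap of 0.2 kcal/mol, inside the margin.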